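Notes to self on the vinyl shift with proton transfer. What the forecaster could see: the two drawn structures, the list of bonds that change, the level and the medium. What it could not see: any energy, any length, any bond order from the calculation.

The step itself is `[H]/[N:9]=[CH:2]\C(=C)[C:1](C)([OH:4])[CH:7]=C>>C=C([CH:2]([NH2:9])[CH:7]=C)[C:1](C)=[O:4]`. The reactant `[H]/[N:9]=[CH:2]\C(=C)[C:1](C)([OH:4])[CH:7]=C` has a tertiary alcohol carbon C1 that carries a methyl group, the hydroxyl group O4-H4 and the vinyl carbon C7. One carbon further along the chain, across the carbon with the methylene group, sits the imine C2 with its nitrogen N9. In the product `C=[CH:7][CH:2]([NH2:9])C(=C)[C:1](C)=[O:4]` the vinyl group stands on C2, N9 carries the former H4, and C1 is a ketone carbon. Reading the drawings: C2-C7 forms, N9-H4 forms, C1-C7 breaks, O4-H4 breaks. Going round O4, H4, N9, C2, C7, C1 gives the ring of six reacting atoms at the transition state.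

Now the forecast, kept short. The forecaster mistook the imine, which is in fact conjugated with the neighbouring alkene, for an isolated one, and reasoned that an alcohol and this imine would turn into a conjugated ketone and a free amine, so the step should release energy. It reasoned that this should keep the transition state from being late. The forecaster thought that shifting a carbon-carbon sigma bond across the central carbon should be costly in itself. It expected a further cost from the hydroxyl hydrogen, which would have to bridge a long span from oxygen to nitrogen. From these two costs the forecaster guessed its barrier. For the geometry it expected C1-C7 to be stretched but not yet gone. The proton was expected roughly midway between O4 and N9, with N9-H4 expected to be somewhat longer than in a normal amine. The forecaster judged the geometry to be balanced between the two ends, and it concluded that the transition state would be central.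

On to the computed saddle point, geometry before energy. It has a single imaginary frequency of 772i cm-1, and the path runs in one stage. Start with the carbon-carbon bond that breaks. The optimised structures have a C1-C7 distance of 1.52 Å at the reactant end of the path and a C1-C7 distance of 1.98 Å at the transition state. On this length, the forecast of 2.15 Å for C1-C7 is 0.17 Å longer than the calculated value. Its forming counterpart shows a C2-C7 distance of 1.83 Å.

Next the proton. On the oxygen side the calculation finds an O4-H4 distance of 0.97 Å at the reactant end of the path and an O4-H4 distance of 1.04 Å at the transition state. On the nitrogen side there is an N9-H4 distance of 1.68 Å. The forecast of 1.35 Å for N9-H4 is 0.33 Å shorter than the calculated value.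

How far has each bond come? A convention to fix beforehand: by bond order is meant the Wiberg bond order in the IAO basis, by charge the IAO charge, at B3LYP-D3(BJ)/def2-SVP. For the two carbon-carbon bonds, C2-C7 has made 59% of its change in bond order at the transition state, and C1-C7 has made 53% of its change in bond order. For the two bonds to H4, O4-H4 has made 23% of its change in bond order, and N9-H4 has made 21% of its change in bond order. Worth keeping for the sequence: along the path C2-C7 changes before O4-H4, and along the path O4-H4 and N9-H4 change together. For the four bonds as a set the analysis returns a synchronicity of 0.71 at the transition state. Also, on average the four forming and breaking bonds stand at 39% of their change in bond order at the transition state. Where the saddle point sits on the path: the blind forecast that the transition state would be central does not hold: the transition state is early.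

Charges, reactant against saddle point, for the atom that takes the proton: N9 goes from -0.41 e on N9 at the reactant end of the path to -0.59 e on N9 at the transition state.

Finally the energies. Convention: energies are given in electronic energy at ωB97M-V/def2-TZVP//B3LYP-D3(BJ)/def2-SVP in the gas phase, unless something else is named, and a barrier is counted from the minimum at the reactant end of the path. Between the two ends the step comes with a -10.2 kcal/mol reaction energy in electronic energy between the minima at the two ends of the path at ωB97M-V/def2-TZVP//B3LYP-D3(BJ)/def2-SVP in the gas phase. The geometry level by itself gives a 75.5 kcal/mol barrier in electronic energy above the minimum at the reactant end of the path at B3LYP-D3(BJ)/def2-SVP in the gas phase. A second functional returns an 80.0 kcal/mol barrier in electronic energy above the minimum at the reactant end of the path at M06-2X/def2-TZVP//B3LYP-D3(BJ)/def2-SVP in the gas phase. The reference value for these notes is a 79.7 kcal/mol barrier in electronic energy above the minimum at the reactant end of the path at ωB97M-V/def2-TZVP//B3LYP-D3(BJ)/def2-SVP in the gas phase. For the height of the climb, the blind forecast of 32.0 kcal/mol for the barrier in electronic energy above the minimum at the reactant end of the path at ωB97M-V/def2-TZVP//B3LYP-D3(BJ)/def2-SVP in the gas phase lies 47.7 kcal/mol under the calculated value.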